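`[CH:3]#[N+:4][O-:9].C[CH:7]=[S:6]>>C[C@@H:7]1[O:9][N:4]=[CH:3][S:6]1`

`C=C[C:3]#[N+:4][O-:9].C[CH:7]=[S:6]>>C=C[C:3]1=[N:4][O:9][C@@H:7](C)[S:6]1`

Taken from left to right as drawn, each of the two reactions is a 1,3-dipolar cycloaddition of a nitrile oxide to a thiocarbonyl group.

The one change between the two reactions is the group on C3: the hydrogen member has a hydrogen atom there, the vinyl member a vinyl group. In both members the left-hand side holds two separate molecules. One is the nitrile oxide, a chain C3-N4-O9 with a positive formal charge on N4 and a negative one on O9; the other is the thiocarbonyl compound, with C7 doubly bonded to S6 and carrying a methyl group. The right-hand side holds one molecule, a five-membered ring of C3, N4, O9, C7 and S6 with no formal charges. Two bonds are new there: C3-S6 forms and O9-C7 forms. C3-N4 drops from a triple to a double bond, and S6-C7 drops to a single bond; no pair of atoms comes apart. The changed group stands directly on C3 on each side, an atom whose bonds change: at the end of the chain on the left, on a ring atom on the right.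

Two reaction energies within 1.0 kcal/mol of each other are too close to call; otherwise the more negative one is named as the lower; both reaction energies are defined alike: the difference between the separate, relaxed molecules of the two sides, with the left-hand side subtracted; only the level changes; the reaction energies stay electronic and in the gas phase; structures are not part of the comparison: reactants and products are those optimised at B3LYP-D3(BJ)/def2-SVP for both levels. For the reaction energy at B3LYP-D3(BJ)/def2-SVP the calculation returns -41.9 kcal/mol for the hydrogen member and -42.4 kcal/mol for the vinyl member, 0.5 kcal/mol from each other: no lower member is named. At ωB97M-V/def2-TZVP, -48.6 kcal/mol is computed as the reaction energy of the hydrogen member, -49.8 kcal/mol as that of the vinyl member: the vinyl member is lower in reaction energy by 1.2 kcal/mol. On paper, the vinyl member's reaction forwards and the hydrogen member's backwards add up to an exchange, whose energy is the vinyl member's reaction energy less the hydrogen member's. The shifts from B3LYP-D3(BJ)/def2-SVP to ωB97M-V/def2-TZVP are -6.7 kcal/mol (the hydrogen member) and -7.4 kcal/mol (the vinyl member); with its sign, the difference is -0.5 kcal/mol before and -1.2 kcal/mol after the change, 0.7 kcal/mol apart. Within the class (83 counted pairs from 59 reactions), by size, reaction energies shift by 7.5 kcal/mol in the median and differences change by 0.8 kcal/mol; eight in ten differences change by no more than 1.4 kcal/mol; for the 55 pairs that can be ranked at B3LYP-D3(BJ)/def2-SVP, the ranking at ωB97M-V/def2-TZVP is the same in 50, reversed in none and too close to call in 5; the pairs counted for the class include this pair. If a further pair from the class is to be judged, no correction is applied: the difference at B3LYP-D3(BJ)/def2-SVP is taken over at ωB97M-V/def2-TZVP, and eight times out of ten that misses by 1.4 kcal/mol or less; of the 55 ranked pairs the ranking survives in 50; a difference changes by 0.8 kcal/mol in the median, a reaction energy on its own shifts by 7.5 kcal/mol: at least twice as much; what is measured is the change of level, not the error of either level. Held against that rule, this pair's difference changes by 0.7 kcal/mol, within the rule's 1.4 kcal/mol; the call is too close at B3LYP-D3(BJ)/def2-SVP; at ωB97M-V/def2-TZVP the lower reaction energy belongs to the vinyl member.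

How often such an estimate holds was counted on some computed cases of the class; for further cases it may hold less often.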